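A: Take `O=[C:11]1[C@@H:6]2[C:8](C(F)(F)F)=[CH:7][C@H:5]([O:2]1)[C:10](C(F)(F)F)=[CH:3]2>>O=[C:11]=[O:2].FC(F)(F)[c:8]1[cH:6][cH:3][c:10](C(F)(F)F)[cH:5][cH:7]1`. The forecaster thought first of the bridge on seeing it: C11 and O2 should leave as carbon dioxide, while the six remaining carbons should close into a benzene ring.

B: Read me the drawing.

A: As drawn, from left to right, this step is a retro-Diels-Alder loss of carbon dioxide from the bicyclic adduct of a 2-pyrone and an alkyne. C11 carries the carbonyl oxygen and joins C6 to O2, and O2 sits on C5. The six-membered carbon ring runs C6, C8, C7, C5, C10, C3, with double bonds C8-C7 and C3-C10 and a trifluoromethyl group on each of C8 and C10. C6-C11 and C5-O2 are the two bonds that break.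

B: How did the forecaster weigh those two bonds?

A: It reasoned that the carbon-oxygen bond would be the weaker and more polar one. It expected negative charge to gather on oxygen as C5-O2 stretched. It expected C5-O2 to be the more advanced bond.

B: And C6-C11?

A: The forecaster judged that this carbon-carbon single bond would gain from incipient carbonyl-type stabilisation at C11. It expected that bond to be the less broken of the two. It also expected a longer distance for C6-C11 than for C5-O2 at the transition state.

B: Where on the path should the saddle point lie?

A: The forecaster argued that a bicycle giving way to a benzene ring and a very stable small molecule should release a great deal of energy. It concluded that the transition state would be early, on the reactant side of the path.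

B: And the barrier?

A: The forecaster thought that the stabilisation of the new ring would already be felt at the saddle point, which should keep the climb down. It also expected the two trifluoromethyl groups to raise the barrier a little.

B: Now the calculation. What does the saddle point look like?

A: The optimised structure has a single imaginary frequency of 623i cm-1, and the path runs in one stage.

B: Start with the bond from the ring to the carbonyl carbon.

A: The path opens with a C6-C11 distance of 1.56 Å at the reactant end of the path and reaches a C6-C11 distance of 1.79 Å at the transition state. The forecast of 2.30 Å for C6-C11 was 0.51 Å too long.

B: The carbon-oxygen bond?

A: There the path opens with a C5-O2 distance of 1.46 Å at the reactant end of the path and reaches a C5-O2 distance of 1.90 Å at the transition state. The forecast of 2.05 Å for C5-O2 was 0.15 Å too long, which counts as a hit.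

B: Those are distances. What do the electrons do?

A: Here by bond order is meant the Wiberg bond order in the IAO basis, by charge the IAO charge, at B3LYP-D3(BJ)/def2-SVP. The two breaking bonds stand at a bond order of 0.60 for C6-C11 at the transition state and a bond order of 0.47 for C5-O2. The drawn double bonds of the ring show a bond order of 1.67 for C8-C7 and a bond order of 1.65 for C3-C10. The leaving fragment has a bond order of 1.41 for O2-C11.

B: How far along is that?

A: C6-C11 stands at 33% of its change in bond order, and C5-O2 stands at 48% of its change in bond order.

B: And the motion across the saddle point?

A: C6-C11 makes up 51% of the stretching of the two breaking bonds in the imaginary mode, and C5-O2 makes up 49% of the stretching of the two breaking bonds in the imaginary mode. The structure has a synchronicity of 0.81 at the transition state. The two breaking bonds have made 41% of their change in bond order on average at the transition state. The blind forecast that the transition state would be early does not hold: the saddle point is central.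

B: Now the energy.

A: Barriers are counted from the minimum at the reactant end of the path; unless something else is named they are given in electronic energy, in the gas phase, at ωB97M-V/def2-TZVP//B3LYP-D3(BJ)/def2-SVP. The step ends at a reaction energy of -48.1 kcal/mol in electronic energy between the minima at the two ends of the path at ωB97M-V/def2-TZVP//B3LYP-D3(BJ)/def2-SVP in the gas phase.

B: Does a continuum medium move the barrier?

A: Going from the gas phase to the SMD (solvation model based on density) continuum model of acetonitrile at B3LYP-D3(BJ)/def2-SVP, in electronic energy, moves the barrier, counted from the reactant at its lowest located minimum, by 0.3 kcal/mol, which counts as about the same. Likewise for the other medium, going from the gas phase to the SMD (solvation model based on density) continuum model of toluene at B3LYP-D3(BJ)/def2-SVP, in electronic energy, moves the barrier, counted from the reactant at its lowest located minimum, by 0.2 kcal/mol, which counts as about the same.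

B: And the barrier itself, functional by functional?

A: Keeping the structures of the saddle point and of the minima on both sides as B3LYP-D3(BJ)/def2-SVP gave them, the barrier in electronic energy above the minimum at the reactant end of the path in the gas phase is 16.1 kcal/mol at B3LYP-D3(BJ)/def2-SVP, 15.4 kcal/mol at B3LYP-D3(BJ)/6-31G(d), 21.2 kcal/mol at M06-2X/def2-TZVP, 20.0 kcal/mol at ωB97X-D/6-311+G(d,p) and 21.0 kcal/mol at ωB97M-V/def2-TZVP. The blind forecast of 27.0 kcal/mol for the barrier in electronic energy above the minimum at the reactant end of the path at ωB97M-V/def2-TZVP//B3LYP-D3(BJ)/def2-SVP in the gas phase was 6.0 kcal/mol too high.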